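The bonds to be made and broken are read from the reaction as drawn, `CC(=O)[CH:3]=[N+:5]=[N-:1].COC[CH:6]=[S:8]>>COC[C@@H:6]1[N:1]=[N:5][C@H:3](C(C)=O)[S:8]1`. As drawn, from left to right, this step is a 1,3-dipolar cycloaddition of a diazo compound to a thiocarbonyl group. Two bonds form, C3-S8 and N1-C6, and each joins one molecule to the other. The diazo compound `CC(=O)[CH:3]=[N+:5]=[N-:1]` holds a chain of three atoms, C3, N5 and N1, in which N5 carries the formal positive charge and the terminal N1 the formal negative charge. C3 bears one hydrogen and an acetyl group, attached through its carbonyl carbon. The second molecule, `COC[CH:6]=[S:8]`, is a thioaldehyde: C6 bears one hydrogen and a methoxymethyl group, and S8 is terminal, bonded to C6 alone. C3-N5 drops to a single bond, and S8-C6 drops to a single bond. The product `COC[C@@H:6]1[N:1]=[N:5][C@H:3](C(C)=O)[S:8]1` is a five-membered ring that carries no formal charges, with S8 as the link between the two carbons. In it, C3 bears S8, N5, one hydrogen and the acetyl group, while C6 bears S8, N1, one hydrogen and the methoxymethyl group, and the drawing gives each of these two carbons a defined configuration. The two barriers are taken from the separated molecules; one level serves throughout, B3LYP-D3(BJ)/def2-SVP, for geometries and harmonic frequencies too; free energies are for ideal gases at 1 atm each, 298.15 K; in this class two molecules meet at the saddle point. A Gibbs free energy of activation adds to the electronic barrier the changes in zero-point energy, thermal enthalpy and, times minus the temperature, entropy. This step has an electronic barrier of 3.3 kcal/mol; in free energy it stands at 17.6 kcal/mol: a correction of +14.3 kcal/mol. By itself the entropy term is +13.4 kcal/mol: two molecules that moved freely are one unit at the saddle point, and that motion is now vibration. In the 47 steps counted for this class the median correction is +14.4 kcal/mol, four in five from +13.3 kcal/mol to +15.0 kcal/mol; this step's correction lies inside that range. With 14.4 kcal/mol added, the electronic barrier met the barrier in free energy within 1.1 kcal/mol in at least four of five counted steps; the same serves for a further step of the class. Here: 3.3 kcal/mol plus 14.4 kcal/mol makes 17.7 kcal/mol, against 17.6 kcal/mol computed: 0.1 kcal/mol apart, inside the margin.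

How often such an estimate holds was counted on some computed cases of the class; for further cases it may hold less often.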